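`COCc1ccc([C:7]#[N+:4][S-:1])cc1.[CH:8]#[CH:9]`

What bonds change when this nitrile sulfide reacts with acetylene, and what correction and what margin belong to the barrier of the step?

As drawn, C7 carries a benzene ring, N4 the formal positive charge and S1 the formal negative charge, while C8 and C9 carry one hydrogen each: `COCc1ccc([C:7]#[N+:4][S-:1])cc1.[CH:8]#[CH:9]>>COCc1ccc(-[c:7]2[n:4][s:1][cH:9][cH:8]2)cc1`.

As drawn, from left to right, this step is a 1,3-dipolar cycloaddition of a nitrile sulfide to an alkyne.

The nitrile sulfide, `COCc1ccc([C:7]#[N+:4][S-:1])cc1`, holds the reacting atoms in a chain of three: C7 is joined to N4 by a triple bond, and N4 is joined to S1 by a single bond. S1 is the end of the chain and carries nothing beyond N4. The benzene ring holds C7 at one position and a methoxymethyl group at the para position. That group is a methylene on the ring, joined through oxygen to a methyl group, and none of its bonds changes in this step. Acetylene, `[CH:8]#[CH:9]`, consists of C8 and C9, joined by a triple bond, and it carries nothing beyond its two hydrogens.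

Two bonds form, and both join an end of the chain to a carbon of acetylene. C7-C8 is a new carbon-carbon bond. S1-C9 is a new bond between sulfur and carbon. No bond breaks. In a Kekulé drawing of the product, C7-N4 drops to a double bond. In the same drawing, C8-C9 drops to a double bond. N4 takes no new partner and stays joined to S1.

The product, `COCc1ccc(-[c:7]2[cH:8][cH:9][s:1][n:4]2)cc1`, holds a new five-membered ring, an isothiazole. In it C7 bears the benzene ring, C8 and C9 each bear their hydrogen, S1 is bonded to N4 and C9, and the formal charges on N4 and S1 are gone.

Both barriers count from the separated molecules, at B3LYP-D3(BJ)/def2-SVP, with geometries and harmonic frequencies of that level, as ideal gases at 298.15 K and 1 atm each; in this class two molecules meet at the saddle point.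

From electronic to Gibbs free energy a barrier adds three changes: zero-point energy, thermal enthalpy, and entropy times minus the temperature.

A correction of +10.5 kcal/mol leads from 6.6 kcal/mol in electronic energy to 17.1 kcal/mol in free energy.

By itself the entropy term is +10.5 kcal/mol: two molecules that moved freely are one unit at the saddle point, and that motion is now vibration.

337 reactions of the class are counted: their median correction is +12.0 kcal/mol, and four of five run from +10.6 kcal/mol to +13.8 kcal/mol; here it lies under that range.

For a further reaction of the class: its electronic barrier plus 12.0 kcal/mol, margin 1.8 kcal/mol: enough in at least four of five counted reactions.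

6.6 kcal/mol plus 12.0 kcal/mol makes 18.6 kcal/mol; computed: 17.1 kcal/mol; the gap, 1.5 kcal/mol, lies inside the margin; the margin is the longer of that range's two sides from the median, so a reaction beyond the end nearer the median can still lie inside it.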